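`Fc1ccc(-c2n[nH]cc2[CH:2]=[O:3])cc1.[RuH2:6]<-1<-2(<-[P](CC[NH:4]2CC[P]1(C)C)(C)C)<-[C-]#[O+]`

The fluorophenyl group, the pyrazole ring and the pincer on the metal come through the step unchanged, N4 keeps H4, and Ru6 keeps its second hydride. Here is the step, a fluorophenyl pyrazole carbaldehyde meeting a ruthenium pincer hydride: `Fc1ccc(-c2n[nH]cc2[CH:2]=[O:3])cc1.[RuH2:6]<-1<-2(<-[P](CC[NH:4]2CC[P]1(C)C)(C)C)<-[C-]#[O+]>>Fc1ccc(-c2n[nH]cc2[CH2:2][O-:3])cc1.[RuH+:6]<-1<-2(<-[P](C)(CC[NH:4]2CC[P]1(C)C)C)<-[C-]#[O+]`. The step is the shift of a hydride from a pincer complex of ruthenium to a carbonyl group, as far as the ion pair. In the drawing C2-H6 forms, and Ru6-H6 breaks. The source of both energies and geometries is OrbMol v2, a neural network potential. The two molecules lie together as a single complex at the start. Keep the labels straight: C2 is the aldehyde carbon on the pyrazole ring, O3 is its oxygen, and H6 sits on Ru6. At the start Ru6 bears carbon monoxide and an amine pincer with two dimethylphosphino arms.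

The forecaster was given the drawing, the kind of step, the method and a note on the starting form, but no number. The forecaster reasoned that the two hydrides, opposite each other on the metal, left H6 loosely held and strongly hydridic. It judged that the electron-rich phosphine arms outweighed the pull of the carbon monoxide, and that their methyl groups left the approach open. It expected H4 to hold O3 as C2 took H6, steadying the developing alkoxide and lowering the saddle point. It treated the electron-rich pyrazole ring as a mild brake on the aldehyde and gave the fluorophenyl group and the pyrazole proton little weight. It reasoned that the gas phase penalised charge separation, yet the tight ion pair and the relief of the cation kept the change only slightly uphill. It expected, from a weak metal–hydride bond and a nearly thermoneutral step, a saddle point somewhat early to central.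

OrbMol v2 aims to copy ωB97M-V/def2-TZVPD; a small network trained at that level on similar steps corrected its electronic energies. Zero-point energy is left out of the electronic energies, and a hydrogen moves in this step. Barriers are counted from the starting form, in gas-phase electronic energy. Getting over the top takes a barrier of 5.3 kcal/mol. The start is one located arrangement of the partners, in one conformer, which need not be the lowest. The guess for the barrier, 8.0 kcal/mol, was 2.7 kcal/mol too high. What about the net energy change? Counted from the start, the final form is 2.4 kcal/mol higher. The guess for end minus start, 2.0 kcal/mol, lay 0.4 kcal/mol too low. One barrier of the step, forward or back, is near the method's error.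

Now the geometry of the moving hydrogen. C2-H6 measures 1.61 Å at the saddle point. On C2-H6 in the transition state the forecaster named 1.70 Å, which is 0.09 Å too long. Ru6-H6 is 1.75 Å at the saddle. On Ru6-H6 at the saddle point the forecaster offered 1.80 Å, which is 0.05 Å too long. At the saddle point the angle Ru6-H6-C2 comes to 143°. What is the amine hydrogen doing meanwhile? O3···H4 measures 2.02 Å in the transition state, and N4-H4 is 1.03 Å at the transition state. At the saddle point the angle N4-H4-O3 comes to 144°. Also for the notebook: O3-C2 reads 1.25 Å at the transition state, and at the saddle point Ru6-N4 reads 2.18 Å. Where does the step stop? The step ends at an ion pair, in which O3 is held by H4 on N4. It is not drawn, but at the end H6 is still held by Ru6 as well. No bond lengths are given for the start and the end, as too few were checked. The other steps of the cycle were not calculated.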